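How long is the new carbon-carbon bond at the transition state of the step below, and what does reaching that point cost? The step as drawn is `Fc1cccc([N+:6]([CH-:8][CH:4]=[CH2:1])=[CH2:9])c1>>Fc1cccc([N:6]2[CH:8]=[CH:4][CH2:1][CH2:9]2)c1`. As drawn, from left to right, this step is a 1,5-electrocyclisation of a C-vinyl azomethine ylide.

Start with the drawing. The reactant is an open chain of five heavy atoms, C1, C4, C8, N6 and C9, with a formal positive charge on N6 and a formal negative charge on C8. The product carries neither charge. A fluorophenyl ring, its fluorine meta to the nitrogen, stands on N6. The two chain ends, C9 and C1, each bear two hydrogens and no other group. The one new bond is C9-C1, and it closes a five-membered ring of N6, C8, C4, C1 and C9. No bond is drawn as breaking. The drawing does demand a reorganisation around the ring. C8-C4 rises to a double bond. N6-C9 drops to a single bond, and C4-C1 drops to a single bond.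

By bond order is meant the Wiberg bond order in the IAO basis, by charge the IAO charge, at B3LYP-D3(BJ)/def2-SVP. Several questions are now open. How close have the two chain ends drawn at the saddle point? How far has the new bond progressed, and where do its neighbours stand at that moment? Does the charge on the two ends shift as they meet?

The optimised saddle point has C9-C1 at 2.49 Å at the transition state, which can be set beside C9-C1 at 1.55 Å at the product end of the path. Its bond order is the sharper measure, and the structure shows C9-C1 with a bond order of 0.43 at the transition state. In terms of progress, C9-C1 has covered 31% of the way to its product bond order. Around the ring, the same structure has C8-C4 with a bond order of 1.50, N6-C9 with a bond order of 1.26 and C4-C1 with a bond order of 1.46.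

Now the charges on the two ends. The methylene carbon on nitrogen has -0.33 e on C9 at the reactant end of the path and -0.28 e on C9 at the transition state. The vinyl terminus has -0.35 e on C1 at the reactant end of the path and -0.33 e on C1 at the transition state.

Where, then, does this point lie between reactant and product? The transition state is early, and the path has a single stage.

What remains is the energy. Unless something else is named, an energy here is an electronic energy at ωB97M-V/def2-TZVP on geometries from B3LYP-D3(BJ)/def2-SVP in the gas phase, and a barrier is counted from the reactant at its lowest located minimum. The climb comes out as a 7.1 kcal/mol barrier in electronic energy above the reactant at its lowest located minimum at ωB97M-V/def2-TZVP//B3LYP-D3(BJ)/def2-SVP in the gas phase. And where does the step end? The calculation places it at a reaction energy of -50.2 kcal/mol in electronic energy between the separate, relaxed molecules of the two sides at ωB97M-V/def2-TZVP//B3LYP-D3(BJ)/def2-SVP in the gas phase.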